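Trust nothing but the drawing to begin with: `C/[N+:2]([CH2-:9])=[CH:7]/C.COC(=O)C[C:1]#[CH:8]>>COC(=O)C[C:1]1=[CH:8][C@@H:7](C)[N:2](C)[CH2:9]1`. In `[CH2-:9]/[N+:2](C)=[CH:7]\C`, N2 carries a methyl group and stands between two carbons. C9 is a methylene end with the formal negative charge on it, while C7 carries one hydrogen and a methyl group and is drawn with a double bond to the positively charged N2. In `[CH:8]#[C:1]CC(=O)OC`, a triple bond joins C1 to C8. C8 is the terminal carbon and carries one hydrogen, and C1 carries a methylene group that leads on to the ester group.

The step drawn here, read from left to right, is a 1,3-dipolar cycloaddition of an azomethine ylide to an alkyne.

Two bonds form: C7-C8 and C9-C1. The product as drawn, `COC(=O)C[C:1]1=[CH:8][C@@H:7](C)[N:2](C)[CH2:9]1`, holds a five-membered ring. Its members are C1, C8, C7, N2 and C9. In that drawing, a double bond joins C1 to C8, and N2 is joined to C7 and to C9 by single bonds. The drawing stops there. Distances and energies have to come from the calculation.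

The bond orders are of Wiberg's kind, in the IAO basis. Unless something else is named, an energy here is an electronic energy at B3LYP-D3(BJ)/def2-SVP in the gas phase and a barrier is counted from the complex of the two partners.

Take C7-C8 and C9-C1: how long are these two contacts at the opening of the stretch? Once 1% of the stretch of the path in which the bonds change lies behind, the electronic energy at B3LYP-D3(BJ)/def2-SVP in the gas phase has come to 2.4 kcal/mol above the complex of the two partners; C7-C8 measures 2.75 Å (bond order 0.07), C9-C1 measures 2.83 Å (0.07).

Where, then, does the transition state lie? 26% of the stretch of the path in which the bonds change lies before the transition state. How high does it stand? The computed profile has a barrier of 5.3 kcal/mol above the complex of the two partners, in electronic energy at B3LYP-D3(BJ)/def2-SVP in the gas phase. Beside it stands a barrier of 6.5 kcal/mol above the complex of the two partners, in electronic energy at ωB97M-V/def2-TZVP//B3LYP-D3(BJ)/def2-SVP in the gas phase.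

How far have the two forming bonds come at that saddle point, and is it early or late? Early or late is judged here by the bond orders: on average the two forming bonds have come 21% of their way at the transition state (early under 40%, late over 60%), which makes it early; the place on the way, in per cent of the stretch, is a second measure. Does either of the two new bonds stand ahead of the other there? At the transition state, C7-C8 and C9-C1 are about equally far along.

A single point proves little, so what of the whole stretch: do C7-C8 and C9-C1 change together, or one after the other? Along the path C7-C8 and C9-C1 change together. The path has a single stage. At which place on the stretch is each of them half changed? Here C7-C8 is half changed at 48% of the stretch of the path in which the bonds change, and C9-C1 is half changed at 50% of that stretch.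

What do C7-C8 and C9-C1 look like at that middle place? Once 50% of the stretch of the path in which the bonds change lies behind, the electronic energy at B3LYP-D3(BJ)/def2-SVP in the gas phase has come to 2.7 kcal/mol below the complex of the two partners; C7-C8 measures 2.15 Å (bond order 0.54), C9-C1 measures 2.23 Å (0.52).

The point at 50% of that stretch is not the path's end: its energy stands 74.2 kcal/mol above the minimum at the product end of the path. The calculation gives a reaction energy that comes to -76.9 kcal/mol between the minima at the two ends of the path, in electronic energy at B3LYP-D3(BJ)/def2-SVP in the gas phase.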